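What happens when this azide meets this alkene, how high is the climb, and where on the path does the transition state lie?

Good question; let us start from the groups on the labelled atoms, with the drawing in front of us: `Clc1ccc([N:4]=[N+:3]=[N-:5])cc1.C/[CH:6]=[CH:9]\OC(F)(F)F>>C[C@@H:6]1[N:4](c2ccc(Cl)cc2)[N:3]=[N:5][C@@H:9]1OC(F)(F)F`.

On the azide, N4 is the nitrogen that carries the benzene ring, and that ring has a chlorine atom para to N4. N3 is the central nitrogen, with its formal positive charge, and N5 is the terminal nitrogen, with its formal negative charge and no group on it. On the alkene, C6 carries a methyl group and C9 carries the oxygen of the trifluoromethoxy group; C6 and C9 each carry one hydrogen.

Now compare the two sides of the arrow. N4-C6 is a new bond and N5-C9 is a new bond, so two bonds form between the two molecules. The product as drawn holds a five-membered ring of three nitrogens and two carbons. As drawn, C6-C9 drops to a single bond and N4-N3 drops to a single bond as well.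

As drawn, from left to right, this step is a 1,3-dipolar cycloaddition of an azide to an alkene.

To follow this along the path we need two conventions. The level is B3LYP-D3(BJ)/def2-SVP in the gas phase, the energies are given in electronic energy and a barrier is counted from the complex of the two partners, unless something else is named. Bond orders are Wiberg bond orders in the IAO basis.

Look at the pair N4 and C6 and the pair N5 and C9. Once 1% of the stretch of the path in which the bonds change lies behind, the electronic energy at B3LYP-D3(BJ)/def2-SVP in the gas phase has come to 13.7 kcal/mol above the complex of the two partners; N4-C6 measures 2.54 Å (bond order 0.05), N5-C9 measures 2.56 Å (0.05).

Where does the transition state lie? The transition state comes at 42% of the stretch of the path in which the bonds change.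

How high does it stand? The calculation gives a 23.9 kcal/mol barrier at B3LYP-D3(BJ)/def2-SVP in the gas phase, in electronic energy, above the complex of the two partners. Right beside that stands a 28.0 kcal/mol barrier at ωB97M-V/def2-TZVP//B3LYP-D3(BJ)/def2-SVP in the gas phase, in electronic energy, above the complex of the two partners.

How far have the two forming bonds come there? Early or late is judged here by the bond orders: on average the two forming bonds have come 36% of their way at the transition state (early under 40%, late over 60%), which makes it early; the place on the way, in per cent of the stretch, is a second measure. The path runs in one stage.

N4-C6 and N5-C9 are the two bonds to look at next. Once 99% of the stretch of the path in which the bonds change lies behind, the electronic energy at B3LYP-D3(BJ)/def2-SVP in the gas phase has come to 8.0 kcal/mol below the complex of the two partners; N4-C6 measures 1.61 Å (bond order 0.87), N5-C9 measures 1.51 Å (0.96).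

Note that the path goes on beyond the point at 99% of that stretch: the energy there is still 9.9 kcal/mol above the minimum at the product end of the path. For the step as a whole, the calculation reports a reaction energy of -17.9 kcal/mol at B3LYP-D3(BJ)/def2-SVP in the gas phase, in electronic energy, between the minima at the two ends of the path.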